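`CC(=O)OC[C@:7]1([Cl:4])[N:6]=[N:5]1`

Two bonds have to break, C7-N6 and C7-N5, in this step: `CC(=O)OC[C@:7]1([Cl:4])[N:6]=[N:5]1>>CC(=O)OC[C:7][Cl:4].[N:6]#[N:5]`. Read the left side first, `CC(=O)OC[C:7]1([Cl:4])[N:6]=[N:5]1`: a three-membered ring of one carbon and two nitrogens, with a double bond between the nitrogens. The ring carbon also carries a chlorine and a side chain that ends in the ester group. On the right stand `CC(=O)OC[C:7][Cl:4]` and `[N:6]#[N:5]`. N6-N5 is drawn double on the left and triple on the right, and C7 keeps its chlorine and its side chain. The step drawn here, read from left to right, is a loss of dinitrogen from a diazirine to a carbene.

So what is open? How high is the barrier of this step? And when a colleague quotes you "the barrier", which number is meant: which kind of energy, counted from which zero?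

Let us fix a convention. Barriers are counted from the reactant at its lowest located minimum; unless something else is named they are given in electronic energy, in the gas phase, at ωB97M-V/def2-TZVP//B3LYP-D3(BJ)/def2-SVP. The saddle point of this step has a barrier in electronic energy above the reactant at its lowest located minimum at ωB97M-V/def2-TZVP//B3LYP-D3(BJ)/def2-SVP in the gas phase that comes to 32.1 kcal/mol.

Now walk through the kinds of energy, one at a time. What comes of including zero-point energy? You get a barrier in electronic energy with zero-point energy above the reactant at its lowest located minimum at ωB97M-V/def2-TZVP//B3LYP-D3(BJ)/def2-SVP in the gas phase that comes to 29.8 kcal/mol. Next, enthalpy: here the calculation places a barrier in enthalpy above the reactant at its lowest located minimum at ωB97M-V/def2-TZVP//B3LYP-D3(BJ)/def2-SVP in the gas phase that comes to 30.0 kcal/mol. And free energy? For this saddle point you find a barrier in free energy (harmonic, 1 atm) above the reactant at its lowest located minimum at ωB97M-V/def2-TZVP//B3LYP-D3(BJ)/def2-SVP in the gas phase that comes to 29.9 kcal/mol.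

You may also meet a treatment of low modes after Grimme: each vibration's entropy lies between that of a harmonic oscillator and that of a free rotor, the softer the vibration the closer to the rotor, while zero-point energy and enthalpy stay harmonic. Applied to this step, that treatment yields a barrier in free energy (low modes after Grimme, 1 atm) above the reactant at its lowest located minimum at ωB97M-V/def2-TZVP//B3LYP-D3(BJ)/def2-SVP in the gas phase that comes to 29.6 kcal/mol.

What about the standard state? Change it for the harmonic treatment and you have a barrier in free energy (harmonic, 1 M) above the reactant at its lowest located minimum at ωB97M-V/def2-TZVP//B3LYP-D3(BJ)/def2-SVP in the gas phase that comes to 29.9 kcal/mol. Change it for the Grimme treatment and you arrive at a barrier in free energy (low modes after Grimme, 1 M) above the reactant at its lowest located minimum at ωB97M-V/def2-TZVP//B3LYP-D3(BJ)/def2-SVP in the gas phase that comes to 29.6 kcal/mol.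

Now the other question: from where do you count? Every figure so far starts from the reactant at its lowest located minimum. The path itself begins at a minimum of its own, and that is a second starting point. From that end of the path, the calculation has a barrier in electronic energy above the minimum at the reactant end of the path at ωB97M-V/def2-TZVP//B3LYP-D3(BJ)/def2-SVP in the gas phase that comes to 31.6 kcal/mol.

Where does the step lead? The step shows a reaction energy in electronic energy between the minima at the two ends of the path at B3LYP-D3(BJ)/def2-SVP in the gas phase that comes to 8.3 kcal/mol. The calculation also reports a reaction energy in electronic energy between the minima at the two ends of the path at ωB97M-V/def2-TZVP//B3LYP-D3(BJ)/def2-SVP in the gas phase that comes to 3.5 kcal/mol.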